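Start at the reactant end of the path, before any bond has started to change. The step as drawn is `COC(=O)c1ccc([C:9]2=[C:6](C#N)[C:4](=[O:8])[C:5](=[O:1])[O:7]2)cc1>>COC(=O)c1ccc([C:9]([C:6](C#N)=[C:4]=[O:8])=[O:7])cc1.[C-:5]#[O+:1]`.

As drawn, from left to right, this step is a loss of carbon monoxide from a furan-2,3-dione to an alpha-oxoketene.

What does the starting molecule hold? It is `COC(=O)c1ccc([C:9]2=[C:6](C#N)[C:4](=[O:8])[C:5](=[O:1])[O:7]2)cc1`, and its ring has five atoms: O7, C5, C4, C6 and C9, with C9 bonded back to O7. C5 and C4 are neighbouring carbonyl carbons. C5 carries O1 by a double bond and is also bonded to the ring oxygen O7, and C4 carries O8 by a double bond. C6 and C9 share the one carbon-carbon double bond of the ring.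

Which groups stand on these atoms? C6 bears a cyano group. C9 bears a benzene ring, and that benzene ring carries a methyl ester group para to C9. C5 and C4 bear only their carbonyl oxygens. The drawing changes no bond inside the cyano group, the benzene ring or the ester group.

Which bonds break? Two do: O7-C5 and C5-C4. Each of them alone opens the ring, and C5 with O1 comes free only when both are gone. No bond is drawn between atoms that were apart at the reactant end.

What leaves? C5 and O1 depart as carbon monoxide, `[C-:5]#[O+:1]`, with the formal negative charge on C5 and the formal positive charge on O1. C5-O1, a double bond in the ring compound, is a triple bond in this product.

What stays behind? The other product is the open chain `COC(=O)c1ccc([C:9](=[O:7])[C:6](=[C:4]=[O:8])C#N)cc1`. O7-C9 rises to a double bond, so O7 is now a ketone oxygen on C9. C6-C9 drops to a single bond. C4-C6 rises to a double bond, so C4 has a double bond on each side, one to C6 and one to O8. C6 still bears the cyano group, and C9 still bears the benzene ring with its ester group.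

A bond's progress is the share made of its change in Wiberg bond order from end to end of the path; the energies, electronic, in the gas phase, at B3LYP-D3(BJ)/def2-SVP, count from the minimum at the reactant end of the path. This step's barrier is 32.3 kcal/mol and its reaction energy +23.6 kcal/mol. The saddle point has O7-C5 at 2.19 Å (bond order 0.17) and C5-C4 at 2.18 Å (bond order 0.28).

On the mean the two breaking bonds have come 75% of their way at the saddle point; the 328 steps of its class computed alike show a median of 68%, eight of ten between 66% and 74%: this step lies at the upper edge of that span, within a point of its end. Of these steps the half with a reaction energy of +19.0 kcal/mol or under has its saddle points at a median of 67%, the other half at 72%: in this class the bonds have come less far at the saddle points of the less uphill steps; this step is of the more uphill half. From class to class: of the 167 classes computed alike, the third whose median reaction energies are the most downhill (-107.9 kcal/mol to -35.0 kcal/mol) has its classes' saddle points at a median of 26%, the middle third 39%, the third at the uphill end (-7.8 kcal/mol to +38.4 kcal/mol) 51%; this step's class, at +19.0 kcal/mol, is of the last third; for related steps textbooks know this direction, the more downhill the earlier the saddle point, as the Hammond postulate.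

Of every 100 steps of this step's class 77 have the bond in O7-C5's place further along at the saddle point, 0 the one in C5-C4's place, and in 23 the two are level or no call can be made; for this step no call can be made. On a next step of this step's class allow for 6 points to either side of the class's median: eight of ten or more of its steps lie within that; less far the less uphill that next step is. With the geometries unchanged, a better level, ωB97M-V/def2-TZVP, gives this step a reaction energy of +14.7 kcal/mol. At ωB97M-V/def2-TZVP the median reaction energy for this step's class would be about +12 kcal/mol in place of +19.0 kcal/mol.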